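`O=[C:7]=[CH:6]Br.O=[N+]([O-])c1cccc([CH:8]=[O:1])c1>>O=[N+]([O-])c1cccc([C@H:8]2[C@H:6](Br)[C:7](=O)[O:1]2)c1`

`O=[C:7]=[CH:6]F.O=[N+]([O-])c1cccc([CH:8]=[O:1])c1>>O=[N+]([O-])c1cccc([C@@H:8]2[C@@H:6](F)[C:7](=O)[O:1]2)c1`

The pair shown is made of two reactions of a single class: from left to right as drawn, a [2+2] cycloaddition of a ketene with a carbonyl compound to a beta-lactone each time.

A single atom separates the two reactions: the bromo member has bromine on C6, and the fluoro member has fluorine there. On the left-hand side of each reaction stand two molecules. One is the ketene, in which C6 carries the halogen and one hydrogen and is doubly bonded to C7, and C7 is doubly bonded to its own oxygen. The other is an aldehyde, in which C8 is doubly bonded to O1 and attached to a benzene ring with a nitro group in the meta position. On the right-hand side stands one molecule, with a four-membered ring of C6, C7, O1 and C8.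

Two bonds form in both members. C6-C8 forms between the halogen-bearing carbon of the ketene and the aldehyde carbon, and C7-O1 forms between the carbonyl carbon of the ketene and the aldehyde oxygen. C6-C7 drops to a single bond, and C8-O1 drops to a single bond. No pair of atoms bonded on the left-hand side stands apart on the right-hand side.

The changed group sits directly on an atom whose bonds change. On the left-hand side the halogen is on C6 of the ketene, and on the right-hand side it is on C6 of the ring, where C6 is bonded to both C7 and C8.

Lower means further towards the negative; at 1.0 kcal/mol or less apart, two reaction energies are too close to call; structures are not part of the comparison: reactants and products are those of B3LYP-D3(BJ)/def2-SVP, and so are the harmonic frequencies; neither the level nor the medium changes: each number is a reaction energy at B3LYP-D3(BJ)/def2-SVP in the gas phase; for both members the reaction energy is taken between the separate, relaxed molecules of the two sides, right-hand side less left-hand side; each free energy is that of ideal gases at 1 atm and 298.15 K; both reactions join two molecules into one; the entropy lost with the free motion of two molecules enters only the free energy, with a plus sign.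

The bromo member's reaction energy in electronic energy amounts to -31.6 kcal/mol, the fluoro member's to -39.7 kcal/mol; the fluoro member's reaction energy is the lower of the two, by 8.1 kcal/mol.

The reaction energies in free energy are -14.8 kcal/mol (the bromo member) and -22.7 kcal/mol (the fluoro member): the fluoro member is lower in reaction energy by 7.9 kcal/mol.

On paper, the fluoro member's reaction forwards and the bromo member's backwards add up to an exchange, whose energy is the fluoro member's reaction energy less the bromo member's.

Between electronic energy and free energy the shifts in reaction energy are +16.8 kcal/mol for the bromo member, +17.0 kcal/mol for the fluoro member; the difference between the two changes by 0.2 kcal/mol, from -8.1 kcal/mol to -7.9 kcal/mol.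

From 357 reactions of this class 461 pairs were formed and counted: a reaction energy shifts by 18.1 kcal/mol in the median, a difference by 0.3 kcal/mol (sizes only); eight in ten differences change by 0.7 kcal/mol at most; a lower member can be named in electronic energy in 393 pairs: in free energy the same member is lower in 378, the other in none, and the call is too close in 15; this pair was itself counted.

In the case of one more pair from this class, no correction is applied: the difference in electronic energy is taken over in free energy, and eight times out of ten that misses by 0.7 kcal/mol or less; the lower member stays the lower in 378 of 393 pairs that can be ranked; single reaction energies are shifted at least twice as much, 18.1 kcal/mol against 0.3 kcal/mol in the median; agreement between the two settings is counted; the accuracy of the harmonic treatment is a separate matter.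

Held against that rule, this pair's difference changes by 0.2 kcal/mol, within the rule's 0.7 kcal/mol; in electronic energy as in free energy, the lower reaction energy belongs to the fluoro member.

How often such an estimate holds was counted on some computed cases of the class; for further cases it may hold less often.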